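Notes on this one, starting from the drawing of `CC[n:5]1[n:9][c:8](C(OC)OC)[o:2][c:4]1=O`: an ethyl group sits on N5, a dimethoxymethyl group sits on C8, and C4 carries a carbonyl oxygen. The ring has five atoms, N5, N9, C8, O2 and C4, with N5 bonded to N9 and O2 between C8 and C4. The whole step as drawn is `CC[n:5]1[n:9][c:8](C(OC)OC)[o:2][c:4]1=O>>CC[N-:5][N+:9]#[C:8]C(OC)OC.O=[C:4]=[O:2]`. As drawn, from left to right, this step is a loss of carbon dioxide from a 1,3,4-oxadiazol-2(3H)-one to a nitrile imine. Two ring bonds break, C8-O2 and N5-C4. This takes C4 and O2 out of the ring as one piece and opens what remains into a chain. In the departing molecule, C4-O2 rises to a double bond, and C4 now bears two double bonds to oxygen. In the chain, C8-N9 is drawn as a triple bond, N9 bears a formal positive charge, and N5 bears a formal negative charge.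

Geometries from B3LYP-D3(BJ)/def2-SVP; on them electronic energies in the gas phase, barriers from the reactant at its lowest located minimum. This step's barrier is 55.9 kcal/mol at B3LYP-D3(BJ)/def2-SVP and 61.6 kcal/mol at ωB97M-V/def2-TZVP: it moves by +5.7 kcal/mol. For that change the class's median is +5.7 kcal/mol over 92 steps computed alike; eight of ten lie between +5.0 kcal/mol and +6.7 kcal/mol; this step lies inside that span. For a next step computed alike expect the barrier at ωB97M-V/def2-TZVP within 1.0 kcal/mol of its barrier at B3LYP-D3(BJ)/def2-SVP plus the class's median: in the class itself that held for eight of ten or more of the steps. Taken as it is, this step's barrier at B3LYP-D3(BJ)/def2-SVP misses the one at ωB97M-V/def2-TZVP by 5.7 kcal/mol; the class's median added gives a sum of 61.6 kcal/mol, 0.0 kcal/mol away: within the allowance. This step is itself among the 92 steps counted.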